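In `N#Cc1cccc(-[c:3]2[n:5][n:11][cH:10][n:2][n:4]2)c1.CO[C:1]#[CH:8]>>CO[C:1]1=[CH:8][C@H:10]2[N:11]=[N:5][C@:3]1(c1cccc(C#N)c1)[N:4]=[N:2]2`, the bonds to be made are C3-C1 and C10-C8, and what has to break is multiple-bond character around them, with every connection of the left side still drawn on the right.

The step drawn here, read from left to right, is a Diels-Alder reaction of an azine with an alkyne.

What are the two molecules on the left? One is a tetrazine, a six-membered ring of four nitrogen atoms and two carbon atoms. Going round it, C3 is bonded to N5, N5 to N11, N11 to C10, C10 to N2, N2 to N4, and N4 back to C3. C3 carries a phenyl ring with a cyano group in the meta position, and C10 carries a hydrogen. The other molecule is an alkyne, with C1 and C8 joined by a triple bond. C1 carries a methoxy group through its oxygen, and C8 carries a hydrogen.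

What stands on the right? The product is a single bicyclic molecule. C3 and C10 are its bridgeheads, and three bridges of two atoms each link them: N5 and N11, N4 and N2, C1 and C8.

Which bonds change their drawn order? Each of C3-N4, C3-N5, N2-C10 and N11-C10 drops to a single bond. N4-N2 rises to a double bond, and N5-N11 rises to a double bond. C1-C8 is drawn triple on the left and double on the right.

Which substituted atoms meet? The new bond C3-C1 joins the carbon bearing the phenyl ring to the carbon bearing the methoxy group. The new bond C10-C8 joins two carbons that each bear a hydrogen.

Each reaction energy is taken between the separate, relaxed molecules of the two sides; the comparison is of electronic energies in the gas phase; both levels are run on one set of geometries, from B3LYP-D3(BJ)/def2-SVP.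

The reaction energy of this step is -44.5 kcal/mol at B3LYP-D3(BJ)/def2-SVP, -40.1 kcal/mol at B3LYP-D3(BJ)/def2-TZVP, a shift of +4.4 kcal/mol.

In this class, with 182 steps counted, the median shift is +5.2 kcal/mol, with eight of ten between +4.1 kcal/mol and +6.1 kcal/mol; this step is among those counted and lies inside that span.

For a further step of this class, add 5.2 kcal/mol to its reaction energy at B3LYP-D3(BJ)/def2-SVP to estimate the one at B3LYP-D3(BJ)/def2-TZVP; 1.1 kcal/mol is the margin, as far as that span reaches from the median; what the margin covers is the shift's spread among the counted steps, not the error of either level.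

Applied to this step, the rule turns -44.5 kcal/mol into -39.3 kcal/mol (plus 5.2 kcal/mol); at B3LYP-D3(BJ)/def2-TZVP the calculation gives -40.1 kcal/mol; the two values lie 0.8 kcal/mol apart, inside the margin; taken over unchanged, the value at B3LYP-D3(BJ)/def2-SVP would lie 4.4 kcal/mol from the one at B3LYP-D3(BJ)/def2-TZVP.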